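`CO[CH:2]=[CH2:3].CC(C)[C:4](=[O:8])[O:1][OH:10]`

A methoxy group sits on C2 of the alkene `CO[CH:2]=[CH2:3]`, and C3 next to it is a bare methylene end. An isopropyl group sits on C4 of the peracid `CC(C)[C:4](=[O:8])[O:1][OH:10]`, and C4 also carries O8 and O1, with the peroxide oxygen O10 bonded to O1 and to H10. The step as drawn is `CO[CH:2]=[CH2:3].CC(C)[C:4](=[O:8])[O:1][OH:10]>>CO[C@H:2]1[CH2:3][O:10]1.CC(C)[C:4]([OH:8])=[O:1]`.

As drawn, from left to right, this step is an epoxidation of an alkene by a peracid (the Prilezhaev reaction).

Which bonds must change? C3-O10 and C2-O10 form, while O10-O1 and O10-H10 break and H10-O8 forms. C3-C2 drops to a single bond, C4-O8 drops to a single bond, and O1-C4 rises to a double bond. The product `CO[C@H]1CO1` holds a three-membered ring.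

What should the energies look like? From the structures one would expect the peracid to act as an electrophile. The forecaster pictured the alkene pi bond giving electrons into the antibonding orbital of O10-O1. The methoxy group should make the double bond electron rich, and it should bring the barrier down against a plain alkene. The forecaster thought the isopropyl group would have a small influence. The forecaster reasoned that the step should be strongly downhill, with a weak oxygen-oxygen bond and a carbon-carbon pi bond traded for two new carbon-oxygen bonds and a strong carbonyl bond regained in the acid.

How high is the barrier, then? What follows is electronic energy at ωB97M-V/def2-TZVP on geometries from B3LYP-D3(BJ)/def2-SVP in the gas phase, with each barrier counted from the separated molecules, wherever nothing else is named. The calculation finds a barrier of 21.9 kcal/mol at ωB97M-V/def2-TZVP//B3LYP-D3(BJ)/def2-SVP in the gas phase, in electronic energy, above the separated molecules. The blind forecast of 12.0 kcal/mol for the barrier in electronic energy above the separated molecules at ωB97M-V/def2-TZVP//B3LYP-D3(BJ)/def2-SVP in the gas phase was 9.9 kcal/mol too low.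

What happens to that figure as the kind of energy changes? Zero-point energy brings a barrier of 22.1 kcal/mol at ωB97M-V/def2-TZVP//B3LYP-D3(BJ)/def2-SVP in the gas phase, in electronic energy with zero-point energy, above the separated molecules. Enthalpy comes next, with a barrier of 22.0 kcal/mol at ωB97M-V/def2-TZVP//B3LYP-D3(BJ)/def2-SVP in the gas phase, in enthalpy, above the separated molecules. Free energy gives a barrier of 33.5 kcal/mol at ωB97M-V/def2-TZVP//B3LYP-D3(BJ)/def2-SVP in the gas phase, in free energy (harmonic, 1 atm), above the separated molecules.

The treatment of low modes after Grimme gives each vibration an entropy between that of a harmonic oscillator and that of a free rotor, closer to the rotor the softer the vibration, and it leaves zero-point energy and enthalpy harmonic. With that treatment the climb comes out as a barrier of 34.5 kcal/mol at ωB97M-V/def2-TZVP//B3LYP-D3(BJ)/def2-SVP in the gas phase, in free energy (low modes after Grimme, 1 atm), above the separated molecules.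

The standard state comes last. Harmonic free energy on the new footing stands at a barrier of 31.6 kcal/mol at ωB97M-V/def2-TZVP//B3LYP-D3(BJ)/def2-SVP in the gas phase, in free energy (harmonic, 1 M), above the separated molecules. The low-mode treatment on that footing has a barrier of 32.6 kcal/mol at ωB97M-V/def2-TZVP//B3LYP-D3(BJ)/def2-SVP in the gas phase, in free energy (low modes after Grimme, 1 M), above the separated molecules.

From where is the barrier counted? So far the zero has been the separated molecules. A second starting point brings a barrier of 26.6 kcal/mol at ωB97M-V/def2-TZVP//B3LYP-D3(BJ)/def2-SVP in the gas phase, in electronic energy, above the complex of the two partners. Free energy from the same zero stands at a barrier of 29.1 kcal/mol at ωB97M-V/def2-TZVP//B3LYP-D3(BJ)/def2-SVP in the gas phase, in free energy (harmonic, 1 M), above the complex of the two partners.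

Where does the step lead? The path ends with a reaction energy of -52.3 kcal/mol at ωB97M-V/def2-TZVP//B3LYP-D3(BJ)/def2-SVP in the gas phase, in electronic energy, between the minima at the two ends of the path. The geometry level has a reaction energy of -53.2 kcal/mol at B3LYP-D3(BJ)/def2-SVP in the gas phase, in electronic energy, between the minima at the two ends of the path. The separated molecules show a reaction energy of -48.7 kcal/mol at ωB97M-V/def2-TZVP//B3LYP-D3(BJ)/def2-SVP in the gas phase, in electronic energy, between the separate, relaxed molecules of the two sides. The blind forecast of -52.0 kcal/mol for the reaction energy in electronic energy between the separate, relaxed molecules of the two sides at ωB97M-V/def2-TZVP//B3LYP-D3(BJ)/def2-SVP in the gas phase was 3.3 kcal/mol too low.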